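Start with the drawing. The pentafluorophenyl member is `[CH2:3]=[N+:1]=[N-:9].Fc1c(F)c(F)c([C:6]#[CH:2])c(F)c1F>>Fc1c(F)c(F)c([C:6]2=[CH:2][N:9]=[N:1][CH2:3]2)c(F)c1F`, and the 3-cyanophenyl member is `[CH2:3]=[N+:1]=[N-:9].N#Cc1cccc([C:6]#[CH:2])c1>>N#Cc1cccc([C:6]2=[CH:2][N:9]=[N:1][CH2:3]2)c1`. Diazomethane, `[CH2:3]=[N+:1]=[N-:9]`, is the same in both. The varied group stands directly on C6, one of the two alkyne carbons. C6 is a reacting atom, as C3-C6 forms there. C2, the other alkyne carbon, carries a hydrogen in both members and forms N9-C2. The pentafluorophenyl ring has five fluorines, two of them ortho to the ring carbon bearing the alkyne. The 3-cyanophenyl ring has one cyano group, meta to that same ring carbon.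

From the structures, the forecaster reasoned that the carbon end of the dipole would donate into the empty orbital of the alkyne. A more electron-poor alkyne should then have a lower empty orbital and a lower barrier. The forecaster judged that one meta cyano group would pull moderately on the alkyne by induction alone. It reasoned that five fluorines would pull harder by induction. The forecaster reasoned that weak electron donation from fluorine would offset part of that pull and shrink the gap between the members. The forecaster expected the pentafluorophenyl alkyne to have the lower barrier.

Unless something else is named, an energy here is an electronic energy at ωB97M-V/def2-TZVP on geometries from B3LYP-D3(BJ)/def2-SVP in the gas phase, and a barrier is counted from the separated molecules. The blind forecast that the pentafluorophenyl member would have the lower barrier holds: the barrier in electronic energy above the separated molecules at ωB97M-V/def2-TZVP//B3LYP-D3(BJ)/def2-SVP in the gas phase for the 3-cyanophenyl member, 17.0 kcal/mol, is higher than that for the pentafluorophenyl member, 15.6 kcal/mol. On the size of the gap, the blind forecast of 2.0 kcal/mol for the gap by which the pentafluorophenyl member would lie below the other, both barriers taken in electronic energy above the separated molecules at ωB97M-V/def2-TZVP//B3LYP-D3(BJ)/def2-SVP in the gas phase, came out 0.6 kcal/mol too large, which counts as a hit. Member to member, the barrier in electronic energy above the separated molecules at ωB97M-V/def2-TZVP//B3LYP-D3(BJ)/def2-SVP in the gas phase of the 3-cyanophenyl member lies 1.4 kcal/mol above that of the pentafluorophenyl member.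

Now the transition states. Bond orders are Wiberg bond orders in the IAO basis and charges are IAO charges, at B3LYP-D3(BJ)/def2-SVP. The transition state is early in both members. The two new bonds come next, C3-C6 on the carbon bearing the varied group and N9-C2 on the terminal carbon. At the transition state of the 3-cyanophenyl member, C3-C6 and N9-C2 are about equally far along. Across the pair, the two members are about the same in the mean share of their change in bond order that the two forming bonds have made, the charge on C3, the charge on N9, the charge on C6 and the synchronicity, all at the transition state. The terminal alkyne carbon is the next atom to look at. The calculation has C2 with a charge of -0.21 e at the transition state of the pentafluorophenyl member, beside C2 with a charge of -0.23 e at the transition state of the 3-cyanophenyl member.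

Then the end of the step, with the ring closed: the reaction energy in electronic energy between the separate, relaxed molecules of the two sides at ωB97M-V/def2-TZVP//B3LYP-D3(BJ)/def2-SVP in the gas phase for the 3-cyanophenyl member, -56.3 kcal/mol, is higher than that for the pentafluorophenyl member, -57.8 kcal/mol. One last comparison of the two barriers: the barrier in electronic energy above the separated molecules at B3LYP-D3(BJ)/def2-SVP in the gas phase for the 3-cyanophenyl member, 14.0 kcal/mol, is higher than that for the pentafluorophenyl member, 12.4 kcal/mol.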